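`C1CC([C:2]#[N+:3][S-:5])C1.CC(C)(C)[C:1]#[CH:8]`

Bonds to make: C2-C8 and S5-C1, with none to break outright, all read from `C1CC([C:2]#[N+:3][S-:5])C1.CC(C)(C)[C:1]#[CH:8]>>CC(C)(C)[c:1]1[s:5][n:3][c:2](C2CCC2)[cH:8]1`. The step drawn here, read from left to right, is a 1,3-dipolar cycloaddition of a nitrile sulfide to an alkyne. The nitrile sulfide is a chain of three atoms, with C2 triple-bonded to N3 and N3 single-bonded to S5. N3 carries a formal positive charge and S5 a formal negative one, and S5 is the end of the chain, with nothing further attached. C2 bears a cyclobutyl group, a four-membered carbon ring joined through one of its ring carbons. The alkyne is a terminal one: C1 and C8 share the triple bond, C1 bears a tert-butyl group, and C8 bears one hydrogen. The product side holds one neutral molecule, an isothiazole, and every atom of both reactants ends up in it. Its five-membered ring runs S5, N3, C2, C8, C1 and back to S5. The new bond C2-C8 joins the carbon with the cyclobutyl group to the carbon with the hydrogen, and the new bond S5-C1 joins sulfur to the carbon with the tert-butyl group. C2-N3 and C8-C1, each drawn triple on the left, are ring bonds of the isothiazole on the right, and the formal charges are gone. Only the level of the energy changes: the geometries are those of B3LYP-D3(BJ)/def2-SVP; a reaction energy is the difference between the separate, relaxed molecules of the two sides; the energies are electronic, in the gas phase. For this step the calculation gives a reaction energy of -78.0 kcal/mol at M06-2X/def2-TZVP and of -84.7 kcal/mol at ωB97M-V/def2-TZVP; that is a shift of -6.7 kcal/mol. Among the 396 steps counted for this class, the median shift is -6.8 kcal/mol, with eight of ten between -7.8 kcal/mol and -5.9 kcal/mol; this step is among those counted and lies inside that span. For a further step of this class, take 6.8 kcal/mol off its reaction energy at M06-2X/def2-TZVP to estimate the one at ωB97M-V/def2-TZVP, with a margin of 1.0 kcal/mol (how far the span above reaches from its median); what the margin covers is the shift's spread among the counted steps, not the error of either level. For this step the rule yields -78.0 kcal/mol less 6.8 kcal/mol, that is -84.8 kcal/mol; at ωB97M-V/def2-TZVP the calculation gives -84.7 kcal/mol, a gap of 0.1 kcal/mol, inside the margin.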